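`O=[N+]([O-])/[CH:2]=[CH:4]/[CH:1]=[CH2:5].Fc1ccc(C[CH:3]=[O:7])cc1`

The nitro group sits on C2. C2 is joined to C4, C4 to C1, and C1 to the methylene end C5. On the other molecule, the carbonyl carbon C3 bears a hydrogen and a methylene that carries a fluorinated benzene ring. O7 is the carbonyl oxygen. I write the step out: `O=[N+]([O-])/[CH:2]=[CH:4]/[CH:1]=[CH2:5].Fc1ccc(C[CH:3]=[O:7])cc1>>O=[N+]([O-])[C@@H:2]1[CH:4]=[CH:1][CH2:5][C@H:3](Cc2ccc(F)cc2)[O:7]1`. C5-C3 forms and C2-O7 forms. C3-O7 drops to a single bond. C4-C2 and C5-C1 drop to single bonds, and C1-C4 rises to a double bond.

The step drawn here, read from left to right, is a hetero-Diels-Alder reaction of a diene with a heterodienophile.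

How high is the climb? The forecaster reasoned that the nitro group would strip the diene of electron density. It reasoned that a simple aliphatic aldehyde would be a weak partner for that diene. The forecaster argued that neither partner would suit strong charge transfer in either direction. It thought the carbon-oxygen pi bond would give way reluctantly.

And where does the step end? The forecaster reasoned that two pi bonds would turn into two sigma bonds. It expected less energy back than from an all-carbon cycloaddition. It thought the nitro group would lose its conjugation with the diene at some cost.

I fix my terms: here the level is ωB97M-V/def2-TZVP//B3LYP-D3(BJ)/def2-SVP in the gas phase, energies are told in electronic energy and a barrier is measured from the separated molecules, save where something else is named. The calculation gives a 25.6 kcal/mol barrier at ωB97M-V/def2-TZVP//B3LYP-D3(BJ)/def2-SVP in the gas phase, in electronic energy, above the separated molecules. The blind forecast of 32.0 kcal/mol for the barrier in electronic energy above the separated molecules at ωB97M-V/def2-TZVP//B3LYP-D3(BJ)/def2-SVP in the gas phase proved 6.4 kcal/mol too high.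

Now I go through the kinds of energy, one at a time. Next comes a 27.8 kcal/mol barrier at ωB97M-V/def2-TZVP//B3LYP-D3(BJ)/def2-SVP in the gas phase, in electronic energy with zero-point energy, above the separated molecules. Enthalpy brings a 26.7 kcal/mol barrier at ωB97M-V/def2-TZVP//B3LYP-D3(BJ)/def2-SVP in the gas phase, in enthalpy, above the separated molecules. Free energy brings a 42.7 kcal/mol barrier at ωB97M-V/def2-TZVP//B3LYP-D3(BJ)/def2-SVP in the gas phase, in free energy (harmonic, 1 atm), above the separated molecules. Next in line stands a 43.1 kcal/mol barrier at ωB97M-V/def2-TZVP//B3LYP-D3(BJ)/def2-SVP in the gas phase, in free energy (low modes after Grimme, 1 atm), above the separated molecules.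

A standard state is the fixed pressure or concentration of each species to which a free energy refers. I change it and find a 40.8 kcal/mol barrier at ωB97M-V/def2-TZVP//B3LYP-D3(BJ)/def2-SVP in the gas phase, in free energy (harmonic, 1 M), above the separated molecules. The other treatment of the low modes gives me a 41.2 kcal/mol barrier at ωB97M-V/def2-TZVP//B3LYP-D3(BJ)/def2-SVP in the gas phase, in free energy (low modes after Grimme, 1 M), above the separated molecules.

Up to here every count starts from the separated molecules. The two partners can also sit together as a complex. From that minimum I find a 34.0 kcal/mol barrier at ωB97M-V/def2-TZVP//B3LYP-D3(BJ)/def2-SVP in the gas phase, in electronic energy, above the complex of the two partners. The same zero carries a 37.7 kcal/mol barrier at ωB97M-V/def2-TZVP//B3LYP-D3(BJ)/def2-SVP in the gas phase, in free energy (harmonic, 1 atm), above the complex of the two partners.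

Now the gap between the two zeros. Counted from the complex of the two partners the barrier in electronic energy at B3LYP-D3(BJ)/def2-SVP in the gas phase is 11.6 kcal/mol higher than counted from the separated molecules. One caution: in a basis of this size each partner borrows the other's basis functions once the two are close, which lowers the complex and the transition state by a few kcal/mol against the separated molecules (basis-set superposition).

Where does the step lead? The path ends at a reaction energy of -18.8 kcal/mol at ωB97M-V/def2-TZVP//B3LYP-D3(BJ)/def2-SVP in the gas phase, in electronic energy, between the minima at the two ends of the path. I also note a reaction energy of -16.2 kcal/mol at B3LYP-D3(BJ)/def2-SVP in the gas phase, in electronic energy, between the minima at the two ends of the path. The two sides show a reaction energy of -29.8 kcal/mol at ωB97M-V/def2-TZVP//B3LYP-D3(BJ)/def2-SVP in the gas phase, in electronic energy, between the separate, relaxed molecules of the two sides. The blind forecast of -13.0 kcal/mol for the reaction energy in electronic energy between the separate, relaxed molecules of the two sides at ωB97M-V/def2-TZVP//B3LYP-D3(BJ)/def2-SVP in the gas phase proved 16.8 kcal/mol too high.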